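Which carbon of the alkyne ends up bonded to the diazo carbon, and how high is the barrier on each of the two routes?

Let us start with what is drawn. The first partner is `Clc1ccc([CH:9]=[N+:5]=[N-:2])cc1`. Here C9 carries one hydrogen and the para-chlorophenyl group. It is doubly bonded to N5, which is doubly bonded to the terminal N2. N5 bears the formal positive charge and N2 the formal negative one. The second partner is the alkyne `C[C:8]#[C:4]CO`. A triple bond joins C8, which carries a methyl group, to C4, which carries a hydroxymethyl group. Each alkyne carbon thus bears one carbon substituent, and the two substituents differ by the hydroxyl group at the end of one of them.

C9 and N2 must each join one alkyne carbon, and there are two ways to do that. Path 1 is `Clc1ccc([CH:9]=[N+:5]=[N-:2])cc1.C[C:8]#[C:4]CO>>C[C:8]1=[C:4](CO)[N:2]=[N:5][C@@H:9]1c1ccc(Cl)cc1`, where C9-C8 and N2-C4 form. Path 2 is `Clc1ccc([CH:9]=[N+:5]=[N-:2])cc1.C[C:8]#[C:4]CO>>C[C:8]1=[C:4](CO)[C@H:9](c2ccc(Cl)cc2)[N:5]=[N:2]1`, where C9-C4 and N2-C8 form. Either way two bonds form and a ring of five atoms closes. The triple bond C8-C4 appears as a double bond in each product, and C9-N5 drops to a single bond. Look at what sits next to what in the ring. Path 1 places the hydroxymethyl-bearing C4 next to N2 and the methyl-bearing C8 next to C9. Path 2 places C4 next to C9 and C8 next to N2.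

What can be reasoned from the structures alone? The forecaster reasoned that C9 would be the nucleophilic end and that N2 would be the weaker partner. The forecaster reasoned that the alkyne would be weakly polarized. The forecaster thought that the hydroxymethyl group should withdraw electrons weakly and lower the density at C4. The forecaster argued that the larger empty-orbital coefficient should then lie on C8. The forecaster judged that C9 should then bond to C8 and N2 to C4. The forecaster reasoned that on path 1 the hydroxyl hydrogen could also reach N2 in a weak internal contact. The forecaster thought that this contact should stabilize that transition state a little. The forecaster expected that path 1 would have the lower barrier and that the gap would come to a figure it named.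

For the energies, the level is ωB97M-V/def2-TZVP//B3LYP-D3(BJ)/def2-SVP in the gas phase, the energies are given in electronic energy and a barrier is counted from the separated molecules, unless something else is named. On the ordering of the two barriers, the blind forecast that path 1 would have the lower barrier does not hold: the barrier in electronic energy above the separated molecules at ωB97M-V/def2-TZVP//B3LYP-D3(BJ)/def2-SVP in the gas phase on path 2, 14.9 kcal/mol, is lower than that on path 1, 16.8 kcal/mol. The blind forecast of 1.5 kcal/mol for the gap by which path 1 would lie below the other, both barriers taken in electronic energy above the separated molecules at ωB97M-V/def2-TZVP//B3LYP-D3(BJ)/def2-SVP in the gas phase, came out 3.4 kcal/mol too large. The barrier in electronic energy above the separated molecules at ωB97M-V/def2-TZVP//B3LYP-D3(BJ)/def2-SVP in the gas phase of path 2 lies 1.9 kcal/mol below that of path 1, and path 2 is favoured over path 1, of the paths computed.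

What do the two transition states look like? On each path the reacting atoms form a ring of five atoms: C9, N5, N2 and the two alkyne carbons. How far have the new bonds come at that point? For this question, the bond orders are of Wiberg's kind, in the IAO basis, at B3LYP-D3(BJ)/def2-SVP. C9-C8 has covered 29% of the way to its product bond order at the transition state of path 1, and N2-C4 has covered 24% of the way to its product bond order. Path 2 pairs the same atoms the other way, and C9-C4 has covered 29% of the way to its product bond order at the transition state of path 2, and N2-C8 has covered 24% of the way to its product bond order. Set side by side, the two paths are about the same in the mean share of their change in bond order that the two forming bonds have made and the synchronicity, all at the transition state. As to the place along the path, the transition state is early in both paths.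

Now go to the far end of each path, the two drawn rings `CC1=C(CO)N=N[C@@H]1c1ccc(Cl)cc1` and `CC1=C(CO)[C@H](c2ccc(Cl)cc2)N=N1`. For these two products, the reaction energy in electronic energy between the separate, relaxed molecules of the two sides at ωB97M-V/def2-TZVP//B3LYP-D3(BJ)/def2-SVP in the gas phase on path 1, -54.5 kcal/mol, and that on path 2, -54.3 kcal/mol, are about the same. Finally, with the functional that supplied the geometries, the barrier in electronic energy above the separated molecules at B3LYP-D3(BJ)/def2-SVP in the gas phase on path 1, 12.6 kcal/mol, is higher than that on path 2, 10.1 kcal/mol.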